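Student: If a paper quotes a barrier for this hydrogen shift, how does that number depend on the level at which it was evaluated?

Tutor: Let us look at the molecule before any energy. The reactant `O=c1o[cH:6][cH:7][nH:4]1` is a five-membered ring. It holds a carbonyl carbon flanked by a ring oxygen and by N4, which carries a hydrogen. The two remaining ring members are C6 and C7, drawn with a double bond between them. C6 is attached to the ring oxygen, C7 to N4, and each bears one hydrogen; the one on C7 is H7.

Now the product, `O=C1O[CH2:6][C-:7]=[NH+:4]1`. H7 has moved to the neighbouring carbon. C7-H7 breaks and C6-H7 forms, so C6 becomes a methylene carbon next to the ring oxygen. C7-C6 drops to a single bond. N4-C7 rises to a double bond. C7 is left with no hydrogen and a formal negative charge, and N4, which keeps its own hydrogen, is drawn with a formal positive charge. At the saddle point H7, C6 and C7 form a three-membered ring of reacting atoms, while N4-C7 lies outside that ring.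

That leaves your question in two parts. How high is the saddle point above the reactant? And what does each of the other levels give for it?

One point of procedure comes in here. The saddle point and the minima on both sides of it were optimised at B3LYP-D3(BJ)/def2-SVP; every other level is a single point on those structures. A convention also has to be fixed: unless something else is named, an energy here is an electronic energy at B3LYP-D3(BJ)/def2-SVP in the gas phase, and a barrier is counted from the minimum at the reactant end of the path.

With that settled, the barriers can be set side by side: keeping the structures of the saddle point and of the minima on both sides as B3LYP-D3(BJ)/def2-SVP gave them, the barrier in electronic energy above the minimum at the reactant end of the path in the gas phase is 58.7 kcal/mol at B3LYP-D3(BJ)/def2-SVP, 58.6 kcal/mol at B3LYP/def2-SVP, 57.4 kcal/mol at M06-2X/def2-TZVP and 55.5 kcal/mol at ωB97M-V/def2-TZVP.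

The reaction energies deserve a paragraph of their own. At the geometry's own level the calculation finds a 35.1 kcal/mol reaction energy in electronic energy between the minima at the two ends of the path at B3LYP-D3(BJ)/def2-SVP in the gas phase. The same functional with its dispersion term left out yields a 35.1 kcal/mol reaction energy in electronic energy between the minima at the two ends of the path at B3LYP/def2-SVP//B3LYP-D3(BJ)/def2-SVP in the gas phase. Next comes a 33.7 kcal/mol reaction energy in electronic energy between the minima at the two ends of the path at M06-2X/def2-TZVP//B3LYP-D3(BJ)/def2-SVP in the gas phase. The fourth level returns a 31.4 kcal/mol reaction energy in electronic energy between the minima at the two ends of the path at ωB97M-V/def2-TZVP//B3LYP-D3(BJ)/def2-SVP in the gas phase.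

Only now the shifts of the barrier against the geometry's own level, in the same order of levels. To begin, going from B3LYP-D3(BJ)/def2-SVP to B3LYP/def2-SVP//B3LYP-D3(BJ)/def2-SVP, in electronic energy in the gas phase, moves the barrier, counted from the minimum at the reactant end of the path, by 0.1 kcal/mol, which counts as about the same. For the next level, going from B3LYP-D3(BJ)/def2-SVP to M06-2X/def2-TZVP//B3LYP-D3(BJ)/def2-SVP, in electronic energy in the gas phase, lowers the barrier, counted from the minimum at the reactant end of the path, by 1.3 kcal/mol. And for the remaining one, going from B3LYP-D3(BJ)/def2-SVP to ωB97M-V/def2-TZVP//B3LYP-D3(BJ)/def2-SVP, in electronic energy in the gas phase, lowers the barrier, counted from the minimum at the reactant end of the path, by 3.2 kcal/mol.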